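`CO[C:5](=[O:1])[CH-:4][N+:8]#[C:9]c1ccc(F)cc1`

The bond to be made is C9-O1, while C5-O1, C9-N8 and C4-C5 are redrawn in order, in `CO[C:5](=[O:1])[CH-:4][N+:8]#[C:9]c1ccc(F)cc1>>CO[c:5]1[o:1][c:9](-c2ccc(F)cc2)[n:8][cH:4]1`. As drawn, from left to right, this step is a ring closure of a C-acyl nitrile ylide to an oxazole. On the left stands an open chain. C4 carries one hydrogen and the formal negative charge, and it is joined to the ester carbon C5 and to N8. N8 carries the formal positive charge and a triple bond to C9, and C9 bears a phenyl ring with fluorine para to the point of attachment. C5 holds the methoxy group and the carbonyl oxygen O1. On the right stands a neutral ring of five atoms: O1, C9, N8, C4 and C5. The new bond C9-O1 closes that ring. No bond between two atoms is broken outright. In a Kekulé drawing of the ring, C5-O1 drops to a single bond and C4-C5 rises to a double bond, while C9-N8, triple on the left, is drawn double on the right. Of the ring carbons, C5 bears the methoxy group, C9 the fluorophenyl group and C4 the hydrogen. All energies are electronic energies in the gas phase; the geometries come from B3LYP-D3(BJ)/def2-SVP and stay the same at both levels; a reaction energy is the difference between the reactant and the product, each at its lowest located minimum. The reaction energy of this step is -24.0 kcal/mol at B3LYP-D3(BJ)/def2-SVP, -30.7 kcal/mol at ωB97M-V/def2-TZVP: the reaction energy shifts by -6.7 kcal/mol. Within the class, over 54 counted steps, the same change of level shifts the reaction energy by -7.9 kcal/mol in the median, by -8.7 kcal/mol to -6.6 kcal/mol in eight of ten; among those counted, this step lies inside that span. For a further step of this class, the reaction energy at ωB97M-V/def2-TZVP is estimated as the one at B3LYP-D3(BJ)/def2-SVP less 7.9 kcal/mol, with a margin of 1.3 kcal/mol (how far that span reaches from its median); the margin tells how well the one level can stand in for the other in this class, not how accurate either is. For this step the rule yields -24.0 kcal/mol less 7.9 kcal/mol, that is -31.9 kcal/mol; at ωB97M-V/def2-TZVP the calculation gives -30.7 kcal/mol, a gap of 1.2 kcal/mol, inside the margin; without the median shift the two values lie 6.7 kcal/mol apart.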